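Bonds to make and break in `COC(OC)[C:3]#[C:8][CH2:7][N+:2](C)(C)[O-:1]>>COC(OC)[C:3](=[C:8]=[CH2:7])[O:1][N:2](C)C`: C3-O1 forms and C7-N2 breaks. The step drawn here, read from left to right, is a [2,3] shift of propargylamine N-oxides to O-allenyl hydroxylamines.

The molecule on the left is an amine oxide carrying an alkyne. Its nitrogen N2 has a formal plus charge and its oxygen O1 a formal minus charge. Besides O1, N2 bears two methyl groups and the methylene carbon C7, and C7 is the link between N2 and the alkyne carbon C8. The triple bond joins C8 to C3, and C3 bears a dimethoxymethyl group: an acetal carbon with two methoxy groups on it. C3 has no oxygen directly attached on this side.

The molecule on the right is an allene with a hydroxylamine oxygen on one end. The new bond C3-O1 puts O1 directly on C3, next to the acetal carbon. With C7-N2 lost, C7 is a methylene end with no nitrogen on it. C8-C7 rises to a double bond, and C3-C8 drops from a triple to a double bond, which makes C8 the middle carbon of the allene, doubly bonded to C3 and to C7. N2 is a neutral amine nitrogen here, and the product carries no formal charges.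

Both reaction energies are taken between the reactant and the product, each at its lowest located minimum, the reactant side's energy being taken off the product side's; throughout this class one molecule becomes another; a single level serves throughout, B3LYP-D3(BJ)/def2-SVP in the gas phase, for geometries and harmonic frequencies too; 298.15 K, every species an ideal gas at 1 atm; the entropy term means minus the temperature times the entropy of the product side less that of the reactant side, so lost entropy shows as a plus. In electronic energy the reaction energy is -22.9 kcal/mol, in free energy -23.8 kcal/mol: this step's correction comes to -0.9 kcal/mol. The correction splits into -1.0 kcal/mol from zero-point energy and thermal enthalpy and +0.1 kcal/mol from the entropy term. Class aside, over 17,607 computed steps in which one molecule becomes another, none larger than 26 non-hydrogen atoms, the median correction is +0.1 kcal/mol, four in five from -1.6 kcal/mol to +3.1 kcal/mol; where no class is known, the rule by the count of molecules adds nothing to the electronic reaction energy; keep a margin of 3.0 kcal/mol. For the 36 steps counted in this class alone the correction has a median of -1.8 kcal/mol and spans -2.7 kcal/mol to -1.6 kcal/mol in four cases of five; this step lies over that range. The class's rule gives a further step's reaction energy in free energy as its electronic reaction energy less 1.8 kcal/mol, and its margin is 0.9 kcal/mol, that range's farthest reach from its median, which covers at least four in five of the counted steps; the margins told here describe the correction's spread, not the reaction energy's accuracy. Worked on this step, the rule by the count of molecules keeps -22.9 kcal/mol; the calculation has -23.8 kcal/mol; the two lie 0.9 kcal/mol apart, inside the count's margin of 3.0 kcal/mol. The class's rule yields -22.9 kcal/mol less 1.8 kcal/mol, that is -24.7 kcal/mol, and leaves 0.9 kcal/mol to the computed -23.8 kcal/mol: inside the class's margin of 0.9 kcal/mol; the two estimates are equally close; a step beyond the end of the class's range that lies nearer the median can still lie inside the class's margin, which is that range's longer side. With the geometries unchanged, a better level, ωB97M-V/def2-TZVP, gives this step an electronic reaction energy of -16.3 kcal/mol.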